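`C=C[C:5]#[N+:6][O-:7].C1COC([C:9]#[N:8])O1`

Let us stand at the board and read the two molecules as drawn. In the first, C5 carries a vinyl group and is joined by a triple bond to N6. N6 bears a positive formal charge, and O7, the atom at the end of the chain, bears a negative one. In the second, C9 is joined by a triple bond to N8, and C9 is attached to the carbon between the two oxygens of a five-membered dioxolane ring. We write the step out in full: `C=C[C:5]#[N+:6][O-:7].C1COC([C:9]#[N:8])O1>>C=C[c:5]1[n:6][o:7][c:9](C2OCCO2)[n:8]1`. Two bonds form, C5-N8 and O7-C9. The product has C5, N6, O7, C9 and N8 in a ring of five atoms, with the vinyl group on C5 and the dioxolane ring on C9.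

The step drawn here, read from left to right, is a 1,3-dipolar cycloaddition of a nitrile oxide to a nitrile.

Now our questions. How high is the barrier of this step? Which number do we mean when we say "the barrier"? How far does that number move as we go from one kind of energy to the next?

We need a convention before we write any energy on the board: the level is ωB97M-V/def2-TZVP//B3LYP-D3(BJ)/def2-SVP in the gas phase and the energies are given in electronic energy, unless something else is named; a barrier is counted from the separated molecules. Our starting number is a barrier in electronic energy above the separated molecules at ωB97M-V/def2-TZVP//B3LYP-D3(BJ)/def2-SVP in the gas phase that comes to 11.3 kcal/mol.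

We now work down the column. With zero-point energy included, the step has a barrier in electronic energy with zero-point energy above the separated molecules at ωB97M-V/def2-TZVP//B3LYP-D3(BJ)/def2-SVP in the gas phase that comes to 12.1 kcal/mol. Going from electronic energy to electronic energy with zero-point energy at B3LYP-D3(BJ)/def2-SVP in the gas phase moves the barrier, counted from the separated molecules, by 0.8 kcal/mol, which counts as about the same. Enthalpy is the next entry, and here we write a barrier in enthalpy above the separated molecules at ωB97M-V/def2-TZVP//B3LYP-D3(BJ)/def2-SVP in the gas phase that comes to 11.7 kcal/mol. Going from electronic energy to enthalpy at B3LYP-D3(BJ)/def2-SVP in the gas phase moves the barrier, counted from the separated molecules, by 0.4 kcal/mol, which counts as about the same.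

The free energy of activation is the free energy of the saddle point minus that of the separated molecules, each taken in the chosen standard state. For this step, the calculation finds a barrier in free energy (harmonic, 1 atm) above the separated molecules at ωB97M-V/def2-TZVP//B3LYP-D3(BJ)/def2-SVP in the gas phase that comes to 23.9 kcal/mol. Going from electronic energy to free energy (harmonic, 1 atm) at B3LYP-D3(BJ)/def2-SVP in the gas phase raises the barrier, counted from the separated molecules, by 12.6 kcal/mol.

What happens when we treat the low modes differently? The entry for that treatment is a barrier in free energy (low modes after Grimme, 1 atm) above the separated molecules at ωB97M-V/def2-TZVP//B3LYP-D3(BJ)/def2-SVP in the gas phase that comes to 25.0 kcal/mol. Going from electronic energy to free energy (low modes after Grimme, 1 atm) at B3LYP-D3(BJ)/def2-SVP in the gas phase raises the barrier, counted from the separated molecules, by 13.7 kcal/mol.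

The standard state is the last item in the column, and we write it for both treatments. The harmonic entry becomes a barrier in free energy (harmonic, 1 M) above the separated molecules at ωB97M-V/def2-TZVP//B3LYP-D3(BJ)/def2-SVP in the gas phase that comes to 22.0 kcal/mol. Going from electronic energy to free energy (harmonic, 1 M) at B3LYP-D3(BJ)/def2-SVP in the gas phase raises the barrier, counted from the separated molecules, by 10.7 kcal/mol. The low-mode entry becomes a barrier in free energy (low modes after Grimme, 1 M) above the separated molecules at ωB97M-V/def2-TZVP//B3LYP-D3(BJ)/def2-SVP in the gas phase that comes to 23.1 kcal/mol. Going from electronic energy to free energy (low modes after Grimme, 1 M) at B3LYP-D3(BJ)/def2-SVP in the gas phase raises the barrier, counted from the separated molecules, by 11.8 kcal/mol.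

Where does the step lead? The path ends with a -55.2 kcal/mol reaction energy in electronic energy between the minima at the two ends of the path at ωB97M-V/def2-TZVP//B3LYP-D3(BJ)/def2-SVP in the gas phase. The geometry level gives a -49.4 kcal/mol reaction energy in electronic energy between the minima at the two ends of the path at B3LYP-D3(BJ)/def2-SVP in the gas phase.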